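Which bonds change in the step `C=[C:4](C)[CH2:5][C@H:8](C)[C:7](C)=O>>C[CH:8]=[CH2:5].C=[C:4](C)[C:7](C)=O`, and what barrier does it carry?

C4 is an alkene carbon: it carries a methyl group and a double bond to a methylene end, and its third bond runs to C5. C5 is a methylene group that links C4 to C8. C8 is a stereocentre that bears one hydrogen and a methyl group, and it is bonded to C5 and to C7. C7 is the carbonyl carbon of a methyl ketone: it carries a methyl group and a doubly bonded oxygen, and its third bond runs to C8. Steps of two public data sets, computed anew, with the same pattern of forming, breaking and order-changing bonds between the same elements make up its class.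

The reactant `C=[C:4](C)[CH2:5][C@H:8](C)[C:7](C)=O` is one open-chain molecule that holds an alkene and a ketone, and the step splits it into two molecules. Two bonds break and one forms. C8-C7 breaks, and the carbonyl carbon is parted from C8. C5-C4 breaks, and the methylene carbon is parted from the alkene carbon. At the saddle point the reacting atoms C4, C5, C8 and C7 form a ring of four atoms. C7-C4 is the new bond, and it places the carbonyl carbon directly on the alkene carbon in `C=[C:4](C)[C:7](C)=O`. C8-C5 rises to a double bond in propene, `[CH2:5]=[CH:8]C`, where C5 is a methylene end, C8 bears its methyl group and hydrogen, and the stereocentre is gone. The carbon-oxygen double bond at C7 and the double bond from C4 to its methylene end stand in reactant and products alike.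

Counted from the minimum at the reactant end of the path: electronic energies, gas phase, geometries from B3LYP-D3(BJ)/def2-SVP throughout. From M06-2X/def2-TZVP to ωB97M-V/def2-TZVP this step's barrier goes from 91.6 kcal/mol to 92.9 kcal/mol: by +1.3 kcal/mol. The class's own record, 413 steps computed alike: a median move of +0.6 kcal/mol, eight of ten from -0.9 kcal/mol to +1.7 kcal/mol: this step lies inside that span. Add the class's median to a barrier at M06-2X/def2-TZVP: in eight of ten or more of these steps the sum lay within 1.5 kcal/mol of the barrier at ωB97M-V/def2-TZVP; on a next step of the class allow for as much. For this step the sum is 92.2 kcal/mol and the barrier at ωB97M-V/def2-TZVP 92.9 kcal/mol: 0.7 kcal/mol apart, within the allowance; with nothing added the two barriers lie 1.3 kcal/mol apart; this step is itself among the 413 steps counted.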